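Which bonds change in the step `C[C:9](=O)[O:1]/[CH:3]=[CH:2]\[C:6](c1ccc([N+](=O)[O-])cc1)=[O:8]>>C[C:9](=O)[O:8]/[C:6](c1ccc([N+](=O)[O-])cc1)=[CH:2]\[CH:3]=[O:1]`, and how high is its barrier? O8-C9 forms. O1-C9 breaks. As drawn, from left to right, this step is a 1,5-shift of an acyl group between the two oxygens of an enol ester of a 1,3-dicarbonyl compound. The reactant `C[C:9](=O)[O:1]/[CH:3]=[CH:2]\[C:6](=[O:8])c1ccc([N+](=O)[O-])cc1` is built on the chain O1, C3, C2, C6, O8. At one end of that chain, O1 is the enol oxygen, singly bonded to C3 and to C9. C9 is the carbonyl carbon of an acetyl group: it bears a methyl group and its own doubly bonded oxygen, which has no label and takes no part in the bonds that change. C3 bears one hydrogen and stands in a double bond to C2, which also bears one hydrogen. O1 and C6 are drawn cis across that double bond. At the other end of the chain, C6 is a ketone carbon: it is doubly bonded to O8, singly bonded to C2, and bears a benzene ring with a nitro group para to C6. The benzene ring and the methyl group stay as drawn on both sides of the arrow. Four bonds of the chain change order in the same step. C2-C3 drops to a single bond and C6-C2 rises to a double bond. O8-C6 drops to a single bond and C3-O1 rises to a double bond. In the product `C[C:9](=O)[O:8]/[C:6](=[CH:2]\[CH:3]=[O:1])c1ccc([N+](=O)[O-])cc1`, C3 is an aldehyde carbon with its hydrogen, and C6 is an enol carbon carrying the acetyl group through O8, with O8 and C3 drawn cis across the new double bond. Counted from the reactant at its lowest located minimum: electronic energies, gas phase, geometries from B3LYP-D3(BJ)/def2-SVP throughout. The barrier of this step: 18.6 kcal/mol at M06-2X/def2-TZVP; 16.5 kcal/mol at ωB97M-V/def2-TZVP; the move, -2.1 kcal/mol. The class's own record, 160 steps computed alike: a median move of -2.1 kcal/mol, eight of ten from -2.6 kcal/mol to -1.7 kcal/mol: this step lies inside that span. For a next step of this class computed alike: add the class's median to the barrier at M06-2X/def2-TZVP and allow for 0.5 kcal/mol: so near the sum came to the barrier at ωB97M-V/def2-TZVP in eight of ten or more of these steps. For this step too the sum came within the allowance: 16.5 kcal/mol, 0.0 kcal/mol from its barrier at ωB97M-V/def2-TZVP.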